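`Brc1ccc(CC[S@H+:9][SiH2-:5])cc1`

Notes to self on this one. Sulfur S9 carries H9, the silicon Si5 and a chain of two methylene groups; the far end of that chain sits on a benzene ring with a bromine para to it, and Si5 carries two hydrogens of its own. The step as drawn: `Brc1ccc(CC[S@H+:9][SiH2-:5])cc1>>Brc1ccc(CC[S:9][SiH3:5])cc1`. As drawn, from left to right, this step is a shift of a hydrogen from sulfur to silicon in the Lewis adduct of a silylene with a single thiol molecule, the second half of the insertion into the S-H bond, computed in the gas phase.

Left side first. This is one molecule with two opposite formal charges on neighbouring atoms, plus on S9 and minus on Si5, and the net charge is zero. S9 has three bonds there, to three different partners, and the labelled structure gives it a defined configuration. Si5 also has three bonds: two to its hydrogens and one to S9.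

Right side: a neutral molecule with no formal charges anywhere. S9 now has two bonds, one to Si5 and one to the methylene of the chain, and it carries no configuration mark. Si5 has four bonds, one to S9 and three to hydrogens, with the former H9 among those three. Si5-H9 is the new bond. S9-H9 breaks, and H9 passes to Si5. One bond forms and one breaks, as drawn.

Each reaction energy is taken between the reactant and the product, each at its lowest located minimum; all energies are electronic energies in the gas phase; one set of geometries, optimised at B3LYP-D3(BJ)/def2-SVP, serves both levels. This step's reaction energy is -45.2 kcal/mol at B3LYP-D3(BJ)/def2-SVP and -46.1 kcal/mol at ωB97M-V/def2-TZVP, a shift of -0.9 kcal/mol. Within the class, over 141 counted steps, the same change of level shifts the reaction energy by -1.7 kcal/mol in the median, by -2.5 kcal/mol to -0.9 kcal/mol in eight of ten; this step is among those counted and lies at the upper end of that span. For a further step in this class, the reaction energy at ωB97M-V/def2-TZVP is estimated as the one at B3LYP-D3(BJ)/def2-SVP less 1.7 kcal/mol, give or take 0.8 kcal/mol, as far as that span reaches from the median; the margin tells how well the one level can stand in for the other in this class, not how accurate either is. This step by the rule: -45.2 kcal/mol less 1.7 kcal/mol comes to -46.9 kcal/mol, against -46.1 kcal/mol at ωB97M-V/def2-TZVP; the two values lie 0.8 kcal/mol apart, inside the margin; the rule aside, 0.9 kcal/mol separates the value at B3LYP-D3(BJ)/def2-SVP from the value at ωB97M-V/def2-TZVP.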